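Student: How close can someone get to the transition state of this oxygen shift with nothing but the drawn structures to go on?

Tutor: Let us begin with what the forecaster could see. It had the reactant `C/[C:9]([C:2](=[O:7])[O:8]N)=[C:3](\C)N`, the product `C[C:9](=[C:2]=[O:7])[C@@:3](C)(N)[O:8]N`, the list of bonds that change, and the level and medium of the calculation. It had no energy, no distance and no bond order. What anyone can read off the drawings is this. O8 carries an amino group and sits on the acyl carbon C2, which also bears the carbonyl oxygen O7. C2 is joined to C9, and C9 is doubly bonded to C3, the carbon with the amino group and a methyl group. In the product O8 has moved. C2-O8 breaks and C3-O8 forms. C9-C3 drops to a single bond, and C2-C9 rises to a double bond, so that C9, C2 and O7 become a ketene unit. The atoms C2, C9, C3 and O8 make a ring of four at the transition state.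

From there the forecaster reasoned toward a barrier. It thought that the nitrogen on C3 could push electron density as the oxygen leaves, and that this push would ease the shift. It expected the four-membered ring, the loss of the enamine conjugation and the cost of making the ketene to keep the barrier large all the same. The forecaster judged that the product would lie above the reactant in energy, and it inferred that the transition state should therefore be late. For the geometry it expected a forming bond already fairly short and a breaking bond considerably stretched, and it guessed that the forming one would be slightly the shorter of the two.

Now to the calculation, geometry before energy. The saddle point shows 1.96 Å for C3-O8 and 1.62 Å for C2-O8 at the transition state. For reference, the path starts from a C2-O8 distance of 1.39 Å at the reactant end of the path and ends at a C3-O8 distance of 1.46 Å at the product end of the path. The motion across the saddle point has a single imaginary frequency of 144i cm-1, and within it C3-O8 makes up 62% of the stretching of the two forming and breaking bonds in the imaginary mode.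

To say how far each bond has come we need a convention: by bond order is meant the Wiberg bond order in the IAO basis, by charge the IAO charge, at B3LYP-D3(BJ)/def2-SVP. The calculation gives a bond order of 0.34 for C3-O8 at the transition state and a bond order of 0.61 for C2-O8. Set against the two ends of the path, on average the two forming and breaking bonds stand at 39% of their change in bond order. As for the sequence, C3-O8 and C2-O8 are about equally far along at the transition state. The charges speak to the push from nitrogen that the structures invite one to ask about. The calculation gives a charge of 0.18 e on C3 at the reactant end of the path and a charge of -0.29 e on O8. At the saddle point it gives a charge of 0.32 e on C3 at the transition state and a charge of -0.32 e on O8.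

Then the energies, and again a convention comes before them: barriers are counted from the minimum at the reactant end of the path; unless something else is named they are given in electronic energy, in the gas phase, at ωB97M-V/def2-TZVP//B3LYP-D3(BJ)/def2-SVP. The climb comes out as a barrier of 45.2 kcal/mol in electronic energy above the minimum at the reactant end of the path at ωB97M-V/def2-TZVP//B3LYP-D3(BJ)/def2-SVP in the gas phase. Across the methods, the same saddle point gives a barrier in electronic energy above the minimum at the reactant end of the path in the gas phase of 46.2 kcal/mol at B3LYP-D3(BJ)/def2-SVP, 48.5 kcal/mol at M06-2X/def2-TZVP and 45.2 kcal/mol at ωB97M-V/def2-TZVP. From one minimum to the other the calculation gives a reaction energy of 25.2 kcal/mol in electronic energy between the minima at the two ends of the path at ωB97M-V/def2-TZVP//B3LYP-D3(BJ)/def2-SVP in the gas phase.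

That leaves the verdicts, item by item. On the barrier: the blind forecast of 40.0 kcal/mol for the barrier in electronic energy above the minimum at the reactant end of the path at ωB97M-V/def2-TZVP//B3LYP-D3(BJ)/def2-SVP in the gas phase came out 5.2 kcal/mol too low. On the position of the saddle point along the path: the blind forecast that the transition state would be late does not hold: the saddle point is early. On the forming bond: the blind forecast of 1.95 Å for C3-O8 at the transition state came out 0.01 Å too short, which counts as a hit. On the breaking bond: the forecast of 2.00 Å for C2-O8 came out 0.38 Å too long.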